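Notes on one saddle point and the several numbers called its barrier. Structures as drawn: `COC(OC)[C:8]1=[CH:5][C:7](=O)[C@@H:4]1F>>COC(OC)/[C:8]([CH:5]=[C:7]=O)=[CH:4]\F`. C4 carries the fluorine and a hydrogen, and it is bonded to the carbonyl carbon C7. C8 carries the dimethoxymethyl group, and C5 carries a hydrogen. The ring on the left has four atoms, with a ketone and a carbon-carbon double bond in it. On the right that ring is gone.

Reading across the arrow, C7-C4 breaks: that is the single bond between the carbonyl carbon and the carbon with the fluorine. C7-C5 rises to a double bond. C8-C4 rises to a double bond. C5-C8 drops to a single bond. The fluorine stays on C4, the dimethoxymethyl group stays on C8, and the oxygen stays on C7.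

As drawn, from left to right, this step is an electrocyclic ring opening of a cyclobutenone to a vinylketene.

Open questions. How high does the saddle point of this step stand above the reactant? What does "the barrier" mean when one saddle point can carry several numbers? How far does the number move when the level changes on unchanged geometries, and how far when a continuum surrounds the molecule? Where does the step end, relative to its start?

Convention for these notes: what follows is electronic energy at ωB97M-V/def2-TZVP on geometries from B3LYP-D3(BJ)/def2-SVP in the gas phase, with each barrier counted from the reactant at its lowest located minimum, wherever nothing else is named. Breaking C7-C4 and opening the ring costs a 26.4 kcal/mol barrier above the reactant at its lowest located minimum, in electronic energy at ωB97M-V/def2-TZVP//B3LYP-D3(BJ)/def2-SVP in the gas phase. That is the reference for everything below.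

Next the level, with the structures kept. Level after level on the same structures (the saddle point and the minima on both sides, from B3LYP-D3(BJ)/def2-SVP), the barrier in electronic energy above the reactant at its lowest located minimum in the gas phase reads 22.8 kcal/mol at B3LYP-D3(BJ)/def2-SVP, 26.7 kcal/mol at M06-2X/6-31G(d), 25.6 kcal/mol at M06-2X/def2-TZVP and 26.4 kcal/mol at ωB97M-V/def2-TZVP. Each shift now gets counted against the level that produced the geometries. Taking them one at a time, in electronic energy in the gas phase, the change from B3LYP-D3(BJ)/def2-SVP to M06-2X/6-31G(d)//B3LYP-D3(BJ)/def2-SVP raises the barrier, counted from the reactant at its lowest located minimum, by 3.9 kcal/mol. Likewise, in electronic energy in the gas phase, the change from B3LYP-D3(BJ)/def2-SVP to M06-2X/def2-TZVP//B3LYP-D3(BJ)/def2-SVP raises the barrier, counted from the reactant at its lowest located minimum, by 2.8 kcal/mol.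

Last item on the barrier: at B3LYP-D3(BJ)/def2-SVP, in electronic energy, a conductor-like polarizable continuum model of acetonitrile in place of the gas phase raises the barrier, counted from the reactant at its lowest located minimum, by 1.5 kcal/mol. With the other model of that solvent, at B3LYP-D3(BJ)/def2-SVP, in electronic energy, the SMD (solvation model based on density) continuum model of acetonitrile in place of the gas phase raises the barrier, counted from the reactant at its lowest located minimum, by 2.2 kcal/mol. Now a second solvent: at B3LYP-D3(BJ)/def2-SVP, in electronic energy, a conductor-like polarizable continuum model of toluene in place of the gas phase moves the barrier, counted from the reactant at its lowest located minimum, by 0.8 kcal/mol: the two values count as about the same. With its other model, at B3LYP-D3(BJ)/def2-SVP, in electronic energy, the SMD (solvation model based on density) continuum model of toluene in place of the gas phase raises the barrier, counted from the reactant at its lowest located minimum, by 1.5 kcal/mol.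

Now where the step leads. The opening shows a reaction energy of -3.0 kcal/mol between the minima at the two ends of the path, in electronic energy at B3LYP-D3(BJ)/def2-SVP in the gas phase. The opening shows a reaction energy of -0.1 kcal/mol between the minima at the two ends of the path, in electronic energy at ωB97M-V/def2-TZVP//B3LYP-D3(BJ)/def2-SVP in the gas phase.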